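`CCS/[CH:4]=[CH:8]/[CH:3]=[CH2:9].N#C[C:5](C#N)=[CH2:1]`

Two bonds have to be made, C9-C5 and C4-C1, in `CCS/[CH:4]=[CH:8]/[CH:3]=[CH2:9].N#C[C:5](C#N)=[CH2:1]>>CCS[C@H:4]1[CH:8]=[CH:3][CH2:9][C:5](C#N)(C#N)[CH2:1]1`. C4 carries the ethylthio group, C5 carries both cyano groups, and C1 and C9 are the two methylene ends. Nothing in the drawing loses a single bond outright, yet the double bonds must be rearranged: C9-C3 drops to a single bond, C8-C4 drops to a single bond, C5-C1 drops to a single bond, and C3-C8 rises to a double bond. The product holds one ring of six carbons, C4, C8, C3, C9, C5 and C1.

As drawn, from left to right, this step is a Diels-Alder reaction.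

A sceptic asks what has to be known before the word barrier means anything. Which energy is meant? Counted from where? How high is the saddle point then, and how far does that figure move when the kind of energy or the method is exchanged?

For what comes, energies are given in electronic energy at ωB97M-V/def2-TZVP//B3LYP-D3(BJ)/def2-SVP in the gas phase and a barrier is counted from the separated molecules, unless something else is named. The climb to the saddle point comes out as a 14.8 kcal/mol barrier at ωB97M-V/def2-TZVP//B3LYP-D3(BJ)/def2-SVP in the gas phase, in electronic energy, above the separated molecules.

That figure treats the nuclei as standing still, so what happens once they carry their vibrational energy? The next kind of energy brings a 16.5 kcal/mol barrier at ωB97M-V/def2-TZVP//B3LYP-D3(BJ)/def2-SVP in the gas phase, in electronic energy with zero-point energy, above the separated molecules. And what about heat content? The calculation has a 15.8 kcal/mol barrier at ωB97M-V/def2-TZVP//B3LYP-D3(BJ)/def2-SVP in the gas phase, in enthalpy, above the separated molecules.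

The free energy of activation is the Gibbs energy of the transition state minus that of the starting molecules, at a stated temperature and standard state. What does this quantity come to here? The answer is a 29.4 kcal/mol barrier at ωB97M-V/def2-TZVP//B3LYP-D3(BJ)/def2-SVP in the gas phase, in free energy (harmonic, 1 atm), above the separated molecules. Set against the geometry's own level, the barrier, counted from the separated molecules, rises by 14.6 kcal/mol when free energy (harmonic, 1 atm) takes the place of electronic energy at B3LYP-D3(BJ)/def2-SVP in the gas phase.

Does the handling of low modes matter? The computed value is a 30.2 kcal/mol barrier at ωB97M-V/def2-TZVP//B3LYP-D3(BJ)/def2-SVP in the gas phase, in free energy (low modes after Grimme, 1 atm), above the separated molecules. The standard state is the remaining choice, with a 27.5 kcal/mol barrier at ωB97M-V/def2-TZVP//B3LYP-D3(BJ)/def2-SVP in the gas phase, in free energy (harmonic, 1 M), above the separated molecules on one treatment and a 28.3 kcal/mol barrier at ωB97M-V/def2-TZVP//B3LYP-D3(BJ)/def2-SVP in the gas phase, in free energy (low modes after Grimme, 1 M), above the separated molecules on the other.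

Now hold the structures still and ask what the method alone does. One set of structures, the saddle point and the minima on both sides as optimised at B3LYP-D3(BJ)/def2-SVP, gives a barrier in electronic energy above the separated molecules in the gas phase of 8.9 kcal/mol at B3LYP-D3(BJ)/def2-SVP, 8.1 kcal/mol at B3LYP-D3(BJ)/6-31G(d), 12.2 kcal/mol at B3LYP-D3(BJ)/def2-TZVP, 6.5 kcal/mol at PBE0-D3(BJ)/def2-SVP and 14.8 kcal/mol at ωB97M-V/def2-TZVP.

Each of these can be set against its reference. Swap the basis set once: from B3LYP-D3(BJ)/def2-SVP to B3LYP-D3(BJ)/6-31G(d)//B3LYP-D3(BJ)/def2-SVP the barrier, counted from the separated molecules, moves by 0.8 kcal/mol: the two values count as about the same; both barriers are in electronic energy in the gas phase. Swap it again: from B3LYP-D3(BJ)/def2-SVP to B3LYP-D3(BJ)/def2-TZVP//B3LYP-D3(BJ)/def2-SVP the barrier, counted from the separated molecules, rises by 3.3 kcal/mol; both barriers are in electronic energy in the gas phase. Swap the functional: from B3LYP-D3(BJ)/def2-SVP to PBE0-D3(BJ)/def2-SVP//B3LYP-D3(BJ)/def2-SVP the barrier, counted from the separated molecules, falls by 2.4 kcal/mol; both barriers are in electronic energy in the gas phase.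

Where does the step lead? It has a reaction energy of -33.3 kcal/mol at B3LYP-D3(BJ)/def2-SVP in the gas phase, in electronic energy, between the minima at the two ends of the path. It also has a reaction energy of -39.6 kcal/mol at ωB97M-V/def2-TZVP//B3LYP-D3(BJ)/def2-SVP in the gas phase, in electronic energy, between the minima at the two ends of the path.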